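`O=C[C:9]1=[C:2](c2ccccc2)[O:4][C:8](=[O:5])[C:6]1=[O:7]`

Take the ring as drawn and read off what sits on it. A phenyl group stands on C2, and a formyl group stands on C9. O4 links C2 to C8 inside the ring. C8 bears O5 as a carbonyl oxygen, C6 bears O7 in the same way, and C6 is bonded straight to C8. The ring has five atoms. Here is the step as drawn, with the labels you will use: `O=C[C:9]1=[C:2](c2ccccc2)[O:4][C:8](=[O:5])[C:6]1=[O:7]>>O=C[C:9]([C:2](c1ccccc1)=[O:4])=[C:6]=[O:7].[C-:8]#[O+:5]`. As drawn, from left to right, this step is a loss of carbon monoxide from a furan-2,3-dione to an alpha-oxoketene. You can count what has to go: O4-C8 breaks and C8-C6 breaks, so C8 leaves with O5.

What would you expect from these structures alone? The forecaster reasoned that the two bonds to C8 would be unequal. It reasoned that a bond between two carbonyl carbons would be intrinsically weak. It argued that O4-C8 would be stronger through donation from the ring oxygen. C8-C6 should therefore stretch and rupture first, and O4-C8 should hold on longer. The forecaster thought that the first bond would be largely gone before the second lengthened. The path should then show two distinguishable stages through one saddle. That saddle should sit around the middle of the overall progress. The forecaster judged that the barrier would be the price of breaking both bonds with conjugation as the only help.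

Now walk the path from the reactant end, with your eye on C8. The level is B3LYP-D3(BJ)/def2-SVP in the gas phase and the energies are given in electronic energy, unless something else is named; a barrier is counted from the minimum at the reactant end of the path. By bond order is meant the Wiberg bond order in the IAO basis. Look at O4-C8 and C8-C6 on C8: 3% into the stretch of the path in which the bonds change, the electronic energy at B3LYP-D3(BJ)/def2-SVP in the gas phase stands at 10.4 kcal/mol above the minimum at the reactant end of the path; O4-C8 is 1.50 Å long (bond order 0.84), C8-C6 is 1.61 Å long (0.85). Where does the transition state lie? The transition state comes at 51% of the stretch of the path in which the bonds change. Now take the same two bonds on C8 once more: 51% into the stretch of the path in which the bonds change, the electronic energy at B3LYP-D3(BJ)/def2-SVP in the gas phase stands at 32.7 kcal/mol above the minimum at the reactant end of the path; O4-C8 is 2.12 Å long (bond order 0.21), C8-C6 is 2.10 Å long (0.34).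

Do the two bonds change together, or one after the other? The blind forecast that C8-C6 would change before O4-C8 along the path does not hold: along the path C8-C6 lags behind O4-C8. For the two bonds on C8, O4-C8 reaches half of its change at 25% of the stretch of the path in which the bonds change, and C8-C6 reaches half of its change at 43% of that stretch. At C8, O4-C8 is further along than C8-C6 at the transition state. Does the path run in one go or in stages? The blind forecast that the path would run in two stages does not hold: along the path the bonds change in one stage. How far have the bond changes come at that saddle? The blind forecast that the transition state would be central does not hold: judged by how far the bond changes have come at the transition state, 70% on average (under 40% early, over 60% late), the transition state is late; the per cent of the stretch says where it lies on the way, which is another measure.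

How high is the climb? The calculation gives a 28.8 kcal/mol barrier in electronic energy above the minimum at the reactant end of the path at ωB97M-V/def2-TZVP//B3LYP-D3(BJ)/def2-SVP in the gas phase. Beside that figure stands a 32.7 kcal/mol barrier in electronic energy above the minimum at the reactant end of the path at B3LYP-D3(BJ)/def2-SVP in the gas phase. The blind forecast of 32.0 kcal/mol for the barrier in electronic energy above the minimum at the reactant end of the path at B3LYP-D3(BJ)/def2-SVP in the gas phase lies 0.7 kcal/mol under the calculated value and counts as a hit.

Finally, the point at 51% of the stretch of the path in which the bonds change is not the path's end: its energy stands 9.2 kcal/mol above the minimum at the product end of the path. The step as a whole carries a reaction energy in electronic energy between the minima at the two ends of the path at B3LYP-D3(BJ)/def2-SVP in the gas phase that comes to 23.5 kcal/mol. With the geometries unchanged, a better level, ωB97M-V/def2-TZVP, gives this step a reaction energy of +13.0 kcal/mol.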